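Which groups sit on the reacting atoms? The reaction as drawn is `C=C[N:8]=[N+:6]=[N-:3].C/[CH:7]=[CH:5]\[N+](=O)[O-]>>C=C[N:8]1[N:6]=[N:3][C@@H:5]([N+](=O)[O-])[C@H:7]1C`. N8 is the end of the azide chain that carries the vinyl group, N3 is its free end, and N6 stands between them. On the alkene, C5 bears the nitro group and C7 bears the methyl group, and these two groups stand cis across the double bond. What must change? N8-C7 forms, N3-C5 forms, and C7-C5 and N8-N6 each drop to a single bond. The product carries a five-membered ring. As drawn, from left to right, this step is a 1,3-dipolar cycloaddition of an azide to an alkene.

What could be said of the barrier from the structures alone? The forecaster reasoned that the nitro group would leave the alkene poor in electrons. It reasoned that the azide's occupied orbital would pair with the alkene's unoccupied orbital. The forecaster mistakenly judged the drawn joining of N3 to C5 the electronically less favourable one (it is the better match, as the nucleophilic N8 then meets the electrophilic C7), so on that premise the barrier should stand above that of the other pairing. The vinyl group on N8 should make the azide a slightly weaker donor. The methyl and vinyl groups would also come near each other as the ring closes. And the energy of reaction? The forecaster reasoned that two pi bonds would become two sigma bonds. It expected the linked nitrogens of the new ring and the lost conjugation of the nitro group to cost energy, so the step should be only moderately downhill.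

How high is the climb, and counted from where? The level is ωB97M-V/def2-TZVP//B3LYP-D3(BJ)/def2-SVP in the gas phase, the energies are given in electronic energy and a barrier is counted from the separated molecules, unless something else is named. With that settled, the calculation gives a barrier that comes to 18.5 kcal/mol in electronic energy above the separated molecules at ωB97M-V/def2-TZVP//B3LYP-D3(BJ)/def2-SVP in the gas phase. The blind forecast of 25.5 kcal/mol for the barrier in electronic energy above the separated molecules at ωB97M-V/def2-TZVP//B3LYP-D3(BJ)/def2-SVP in the gas phase came out 7.0 kcal/mol too high.

Is that figure tied to one level of theory? On the geometries optimised at B3LYP-D3(BJ)/def2-SVP, the saddle point's and those of the minima on both sides, the barrier in electronic energy above the separated molecules in the gas phase comes to 12.8 kcal/mol at B3LYP-D3(BJ)/def2-SVP, 18.7 kcal/mol at B3LYP/6-31G(d), 17.8 kcal/mol at ωB97X-D/6-311+G(d,p), 16.7 kcal/mol at ωB97X-D/def2-SVP and 18.5 kcal/mol at ωB97M-V/def2-TZVP. Each shift can then be read against the level of the geometries. Going from B3LYP-D3(BJ)/def2-SVP to B3LYP/6-31G(d)//B3LYP-D3(BJ)/def2-SVP, in electronic energy in the gas phase, raises the barrier, counted from the separated molecules, by 5.9 kcal/mol. Next, going from B3LYP-D3(BJ)/def2-SVP to ωB97X-D/6-311+G(d,p)//B3LYP-D3(BJ)/def2-SVP, in electronic energy in the gas phase, raises the barrier, counted from the separated molecules, by 5.0 kcal/mol. Then, going from B3LYP-D3(BJ)/def2-SVP to ωB97X-D/def2-SVP//B3LYP-D3(BJ)/def2-SVP, in electronic energy in the gas phase, raises the barrier, counted from the separated molecules, by 3.9 kcal/mol.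

Where does the step lead? The path ends with a -24.8 kcal/mol reaction energy in electronic energy between the minima at the two ends of the path at ωB97M-V/def2-TZVP//B3LYP-D3(BJ)/def2-SVP in the gas phase. A second figure is a -19.1 kcal/mol reaction energy in electronic energy between the minima at the two ends of the path at B3LYP-D3(BJ)/def2-SVP in the gas phase. A third is a -30.6 kcal/mol reaction energy in electronic energy between the separate, relaxed molecules of the two sides at ωB97M-V/def2-TZVP//B3LYP-D3(BJ)/def2-SVP in the gas phase. The blind forecast of -21.0 kcal/mol for the reaction energy in electronic energy between the separate, relaxed molecules of the two sides at ωB97M-V/def2-TZVP//B3LYP-D3(BJ)/def2-SVP in the gas phase came out 9.6 kcal/mol too high.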